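In `C[C:7]1(C)[O:4][CH:5]=[C:3]1C(F)F>>C[C:7](C)=[C:3](C(F)F)[CH:5]=[O:4]` the one bond that has to be broken is O4-C7, and no new bond has to be made between atoms that stand apart in the reactant. The reactant is a four-membered ring of one oxygen and three carbons, and it holds one carbon-carbon double bond inside the ring. O4 is the ring oxygen, with C5 on one side and C7 on the other. C7 bears two methyl groups and is joined to C3. C5 bears one hydrogen and is joined to C3 by the double bond, and C3 bears the difluoromethyl group. Along the path the ring opens into a chain: C5-C3 drops to a single bond, O4-C5 rises to a double bond, and C3-C7 rises to a double bond. The product is an open-chain aldehyde, in which O4 is a carbonyl oxygen on C5 and C7 is an alkene carbon.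

Of this reaction's class 58 reactions are computed by us and summarised on a card (the numbers of one class's reactions, counted together); each is, as drawn, a four-electron ring opening of a 2H-oxete; these reactions all start from 2H-oxete, 3-methyl-2H-oxete, or a 2,2-dimethyl-2H-oxete with a group at position 3. The level is ωB97M-V/def2-TZVP//B3LYP-D3(BJ)/def2-SVP in the gas phase, the energies are electronic, and a barrier counts from the minimum at the reactant end of the path. From 25.6 kcal/mol to 30.1 kcal/mol run the middle eight tenths of the card's barriers; the median of all is 27.9 kcal/mol. The card checks itself: one member is left out and estimated by the median of the rest, and so each in turn; the mean miss is 1.4 kcal/mol, and for 76% of the members the estimate comes within two kcal/mol. For this reaction, left out of the count, the card says 28.0 kcal/mol. This reaction's barrier from the calculation itself is 26.3 kcal/mol. Among the card's barriers this one lies inside the span that holds eight of ten. The estimate came out 1.7 kcal/mol too high, a miss about as large as the card's mean error of 1.4 kcal/mol. At the saddle point, the card has O4-C7 between 2.06 Å and 2.12 Å in eight of ten reactions and estimates 2.09 Å; calculated: 2.10 Å.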